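The 4-(trifluoromethyl)phenyl member: `C[N+:4]([C-:9](c1ccc(C(F)(F)F)cc1)[CH:1]=[CH2:2])=[CH2:6]>>C[N:4]1[C:9](c2ccc(C(F)(F)F)cc2)=[CH:1][CH2:2][CH2:6]1`

The 2-fluorophenyl member: `C[N+:4]([C-:9](c1ccccc1F)[CH:1]=[CH2:2])=[CH2:6]>>C[N:4]1[C:9](c2ccccc2F)=[CH:1][CH2:2][CH2:6]1`

One class holds both reactions shown: taken from left to right as drawn, either one is a 1,5-electrocyclisation of a C-vinyl azomethine ylide.

The single change between the two structures is the substituent on the phenyl ring attached to C9: a trifluoromethyl group in the 4-(trifluoromethyl)phenyl member, a fluorine atom in the 2-fluorophenyl member. On the left-hand side of each reaction stands an open chain. N4 carries a formal positive charge and a double bond to the methylene carbon C6. C9, bonded to N4, carries a formal negative charge. C9 also bears C1, which is double-bonded to the terminal carbon C2. On the right-hand side stands a neutral five-membered ring containing one nitrogen atom. Its atoms run N4, C9, C1, C2, C6 and back to N4. The new bond on the right-hand side is C6-C2, which closes the ring. No link between two atoms is gone, and both formal charges are gone. N4-C6 drops to a single bond, C1-C2 drops to a single bond, and C9-C1 rises to a double bond. On both sides the phenyl ring is bonded directly to C9, an atom whose bond to C1 changes. The trifluoromethyl group stands on the ring carbon para to that attachment, the fluorine atom on the ring carbon ortho to it. Each of these substituents lies further off, on no atom whose bonds change.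

Reactants and products keep the structures optimised at B3LYP-D3(BJ)/def2-SVP, where their harmonic frequencies are computed as well; only the kind of energy changes; level and medium stay B3LYP-D3(BJ)/def2-SVP and the gas phase; lower means more negative or less positive, and a lower member is named only where the two differ by more than 1.0 kcal/mol; a reaction energy is, for both members, the difference between the reactant and the product, each at its lowest located minimum, left-hand side subtracted from right-hand side; the conditions behind a free energy are an ideal gas at 1 atm for each molecule, and 298.15 K. The 4-(trifluoromethyl)phenyl member's reaction energy in electronic energy amounts to -38.0 kcal/mol, the 2-fluorophenyl member's to -36.6 kcal/mol; the 4-(trifluoromethyl)phenyl member's reaction energy is the lower of the two, by 1.4 kcal/mol. Taken in free energy, the reaction energy is -34.6 kcal/mol in the 4-(trifluoromethyl)phenyl member's case and -34.1 kcal/mol in the 2-fluorophenyl member's: a difference of 0.5 kcal/mol, too close to call. Subtracting the 4-(trifluoromethyl)phenyl member's reaction energy from the 2-fluorophenyl member's gives the energy of a formal exchange: the 2-fluorophenyl member's reaction forwards, the 4-(trifluoromethyl)phenyl member's backwards. The step from electronic energy to free energy changes the reaction energy of the 4-(trifluoromethyl)phenyl member by +3.4 kcal/mol and that of the 2-fluorophenyl member by +2.5 kcal/mol; that takes the difference from +1.4 kcal/mol to +0.5 kcal/mol: a change of 0.9 kcal/mol. Within the class (122 counted pairs from 78 reactions), the median sizes are 2.7 kcal/mol for the shift of a reaction energy and 0.3 kcal/mol for the change of a difference; in eight pairs out of ten the change stays at 0.9 kcal/mol or less; ranking is possible in electronic energy for 107 pairs: in free energy the ranking comes out the same in 100, opposite in none, too close to call in 7; this pair was itself counted. If the pair is a new one of this class, take the difference as it stands in electronic energy and use that value in free energy: eight pairs out of ten stay within 0.9 kcal/mol; the lower member stays the lower in 100 of 107 pairs that can be ranked; one reaction energy alone shifts by 2.7 kcal/mol in the median, at least double the 0.3 kcal/mol of a difference; the 0.9 kcal/mol reflects how the differences scatter, not how accurate the harmonic treatment is. Held against that rule, this pair's difference changes by 0.9 kcal/mol, within the rule's 0.9 kcal/mol; the ranking that can be given in electronic energy, with the 4-(trifluoromethyl)phenyl member lower, is too close to call in free energy.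

How often such an estimate holds was counted on some computed cases of the class; for further cases it may hold less often.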